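The forecaster thought first of a four-carbon stretch in one molecule meeting a two-carbon stretch in the other.

The step is drawn as `O=c1o[cH:2][cH:4][cH:6][c:7]1F.CO[C:8]#[C:3]C>>CO[C:8]1=[C:3](C)[C@H:2]2OC(=O)[C@:7]1(F)[CH:6]=[CH:4]2`. As drawn, from left to right, this step is a Diels-Alder reaction of a 2-pyrone with an alkyne. Partner A is `O=c1o[cH:2][cH:4][cH:6][c:7]1F`, which bears C2, C4, C6 and C7, and partner B is `C[C:3]#[C:8]OC`, which bears C3 and C8. In partner A the ring oxygen joins the carbonyl carbon to C2, and C7 carries the fluorine beside that same carbonyl carbon. In partner B, C8 carries the methoxy group and C3 the methyl group. Two bonds form, C2-C3 and C7-C8. C2 and C7 become the bridgeheads of a bicycle, C6-C4 rises to a double bond, C7-C6 and C4-C2 drop to single bonds, and C8-C3 drops from a triple to a double bond.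

How should the two partners pair up? The forecaster reasoned that partner A would be the electron-poor side, with a lactone in its ring and fluorine on one end. It reasoned that partner B would be the electron-rich side, with the methoxy oxygen pushing density onto C3. It judged that C3 should seek out C2 as the most electrophilic carbon of partner A.

How far should each new bond have come at the transition state? The forecaster thought that C7 would be the less favourable site for C8, since it carried the fluorine beside the carbonyl. It expected C2-C3 to be well advanced and C7-C8 to lag considerably. The forecaster concluded that the transition state would be central overall.

How high should the climb be? The forecaster reasoned that polar activation on both partners should lower the barrier. It expected the lost stabilisation of the pyrone ring to push the other way, and it thought the bicyclic lactone would add to that push.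

The calculation now takes over at the saddle point, which has a single imaginary frequency of 481i cm-1. Along the path the bonds change in one stage.

What are the distances there? For the bond to C2, the optimised structure has a C2-C3 distance of 2.12 Å at the transition state. The forecast of 2.12 Å for C2-C3 is exactly the calculated value and counts as a hit. The bond at the fluorine-bearing carbon comes out with a C7-C8 distance of 2.41 Å. The forecast of 2.72 Å for C7-C8 is 0.31 Å longer than the calculated value. The product has a C2-C3 distance of 1.52 Å at the product end of the path and a C7-C8 distance of 1.54 Å.

How far have the bonds changed? The charges are IAO charges and the bond orders are of Wiberg's kind, in the IAO basis, at B3LYP-D3(BJ)/def2-SVP. The two new contacts show C2-C3 with a bond order of 0.39 at the transition state and C7-C8 with a bond order of 0.21. Within partner A the ring shows C6-C4 with a bond order of 1.44, C7-C6 with a bond order of 1.39 and C4-C2 with a bond order of 1.35. Partner B shows C8-C3 with a bond order of 2.29. C2-C3 has made 40% of its change in bond order, and C7-C8 has made 23% of its change in bond order. On average the two forming bonds stand at 31% of their change in bond order. The blind forecast that the transition state would be central does not hold: this is an early transition state.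

How high is the climb? Barriers are counted from the complex of the two partners; unless something else is named they are given in electronic energy, in the gas phase, at ωB97M-V/def2-TZVP//B3LYP-D3(BJ)/def2-SVP. For the overall step the calculation gives a reaction energy of -39.0 kcal/mol in electronic energy between the minima at the two ends of the path at ωB97M-V/def2-TZVP//B3LYP-D3(BJ)/def2-SVP in the gas phase. The transition state can also be taken apart into its two partners, each bent into shape, and the attraction between them. The 20.7 kcal/mol of electronic energy to distort partner A, the 15.6 kcal/mol of electronic energy to distort partner B and the electronic interaction energy of -20.2 kcal/mol between them add up to the barrier of 16.1 kcal/mol in electronic energy above the separated molecules at B3LYP-D3(BJ)/def2-SVP in the gas phase. The step has a barrier in electronic energy above the complex of the two partners at ωB97M-V/def2-TZVP//B3LYP-D3(BJ)/def2-SVP in the gas phase that comes to 28.1 kcal/mol. The blind forecast of 22.0 kcal/mol for the barrier in electronic energy above the complex of the two partners at ωB97M-V/def2-TZVP//B3LYP-D3(BJ)/def2-SVP in the gas phase lies 6.1 kcal/mol under the calculated value.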